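The bonds to be made in `CO[CH:9]=[C:1]=O.CC[C:7](C)=[C:3]=O>>CC[C@@:7]1(C)[C:1](=O)[C@H:9](OC)[C:3]1=O` are C9-C3 and C1-C7; C9-C1 drops to a single bond, and C7-C3 drops to a single bond. The step drawn here, read from left to right, is a [2+2] cycloaddition of two ketenes to a cyclobutane-1,3-dione. The molecule `CO[CH:9]=[C:1]=O` is methoxyketene: C1 is its central ketene carbon, double-bonded to C9 and to oxygen, and C9 carries a hydrogen and the methoxy group. The molecule `CC[C:7](C)=[C:3]=O` is ethylmethylketene: C3 is its central ketene carbon, double-bonded to C7 and to oxygen, and C7 carries a methyl and an ethyl group. The pairing is crosswise: the substituted carbon C9 of one ketene joins the carbonyl carbon C3 of the other, and the carbonyl carbon C1 joins the substituted carbon C7. In the product `CC[C@:7]1(C)[C:3](=O)[C@@H:9](OC)[C:1]1=O` the two new bonds close a four-membered ring of C9, C3, C7 and C1, in which C1 and C3 are ketone carbons opposite each other. C9 and C7 are now stereocentres, each with the configuration given in the drawing. Geometries from B3LYP-D3(BJ)/def2-SVP; on them electronic energies in the gas phase, barriers from the separated molecules. Between B3LYP/def2-SVP and B3LYP-D3(BJ)/def2-SVP this step's barrier moves by -7.7 kcal/mol: from 20.4 kcal/mol to 12.7 kcal/mol. Of its class 50 steps are computed alike: for them that move has a median of -6.7 kcal/mol, and eight of ten lie between -8.0 kcal/mol and -5.1 kcal/mol: this step lies inside that span. The barrier at B3LYP-D3(BJ)/def2-SVP of a next step computed alike is estimated by its barrier at B3LYP/def2-SVP with the class's median added, give or take 1.6 kcal/mol: the sum lay that near in eight of ten or more of the steps counted. With nothing added this step's barriers at B3LYP/def2-SVP and at B3LYP-D3(BJ)/def2-SVP lie 7.7 kcal/mol apart; the class's median added gives a sum of 13.7 kcal/mol, 1.0 kcal/mol away: within the allowance. This step is one of the 50 steps counted.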